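How large is the barrier of this step in each of two calculations on the same geometries, and what do I allow for on a next step of its kind?

Begin with the drawing, and with what sits on the reacting atoms: `[CH:4]#[N+:8][S-:3].c1ccc([C:7]2=[CH:6]CCC2)nc1>>c1ccc([C@:7]23CCC[C@H:6]2[S:3][N:8]=[CH:4]3)nc1`. As drawn, from left to right, this step is a 1,3-dipolar cycloaddition of a nitrile sulfide to an alkene.

The left-hand molecule, `[CH:4]#[N+:8][S-:3]`, is a short chain of three heavy atoms: C4, N8 and S3. C4 bears one hydrogen and is joined to N8 by a triple bond. N8 carries a formal positive charge and is joined to S3 by a single bond. S3 carries a formal negative charge and ends the chain. The two ends of the chain are therefore C4 and S3, and the hydrogen on C4 is the only substituent on either end.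

The partner, `[CH:6]1=[C:7](c2ccccn2)CCC1`, is a five-membered carbon ring with one double bond, between C7 and C6. C7 carries a pyridine ring, attached through the carbon next to the pyridine nitrogen, and a ring methylene group. C6 carries one hydrogen and a ring methylene group. The two alkene carbons are thus unlike: C7 bears the pyridine ring and no hydrogen, while C6 bears a hydrogen.

Now the bonds. C4 meets C7, the carbon with the pyridine ring, and the new bond C4-C7 forms. S3 meets C6, and the new bond S3-C6 forms. In the same step C7-C6 drops to a single bond, and C4-N8, triple on the left, is drawn double on the right.

The product holds one new five-membered ring of C4, N8, S3, C6 and C7, fused to the carbon ring along C7-C6. C7 is now a quaternary carbon bearing the pyridine ring and C4. C6 bears sulfur and its hydrogen, and C4 bears its hydrogen. The formal charges are gone.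

Electronic energies in the gas phase, barriers from the separated molecules; both levels on geometries from B3LYP-D3(BJ)/def2-SVP. The barrier of this step: 12.1 kcal/mol at B3LYP/def2-SVP; 2.1 kcal/mol at B3LYP-D3(BJ)/def2-SVP; the move, -10.0 kcal/mol. Among the 453 steps of its class computed alike the median move is -9.6 kcal/mol; between -11.5 kcal/mol and -7.5 kcal/mol lie eight of ten: this step lies inside that span. The barrier at B3LYP/def2-SVP with the class's median added came within 2.1 kcal/mol of the barrier at B3LYP-D3(BJ)/def2-SVP in eight of ten or more of these steps: allow for as much on a next step of the class. For this step the sum is 2.5 kcal/mol and the barrier at B3LYP-D3(BJ)/def2-SVP 2.1 kcal/mol: 0.4 kcal/mol apart, within the allowance.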